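On the oxazole ring of `[N-:2]=[N+:4]=[N:8][c:3]1[n:9]c(OC(F)(F)F)co1`, an azide group stands on C3, and the ring nitrogen N9 is the next atom round from it. The ring carbon on the other side of N9 carries a trifluoromethoxy group. The step as drawn is `FC(F)(F)Oc1co[c:3]([N:8]=[N+:4]=[N-:2])[n:9]1>>FC(F)(F)Oc1co[c:3]2[n:8][n:4][n:2][n:9]12`, and its product is `FC(F)(F)Oc1coc2nnnn12`. As drawn, from left to right, this step is an azide-tetrazole ring closure.

The starting molecule is an azide on one five-membered ring. Its chain runs from C3 through N8 and N4 to N2, with a formal plus charge on N4 and a formal minus charge on the end atom N2. The product is two five-membered rings sharing an edge: the oxazole ring and a new tetrazole ring. It carries no formal charges. Both sides hold the same atoms: nothing joins and nothing leaves. The one new bond is N9-N2, between the ring nitrogen and the end nitrogen of the azide chain. No link between two atoms is gone. The new ring is made up of C3, N8, N4, N2 and N9, and the edge it shares with the oxazole ring is C3-N9. Written with alternating single and double bonds, the product has lost the ring double bond of the starting oxazole at this edge: C3-N9 drops to a single bond. C3-N8, a single bond in the azide, rises to a double bond, and N8-N4, a double bond in the azide, drops to a single bond.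

Everything here is at B3LYP-D3(BJ)/def2-SVP in the gas phase, the geometries and harmonic frequencies too; throughout this class one molecule becomes another; the two reaction energies told here are taken between the reactant and the product, each at its lowest located minimum, as the product side's energy less the reactant side's. The correction of this step is +0.7 kcal/mol: its reaction energy is 21.7 kcal/mol in electronic energy and 22.4 kcal/mol with zero-point energy. With the count of molecules unchanged no vibration is won from free motion or lost to it; each vibration holds zero-point energy even at absolute zero, and the correction comes from how stiff the vibrations are on either side. Over 14,077 computed steps of every class in which one molecule becomes another (up to 26 non-hydrogen atoms), the corrections have their median at 0.0 kcal/mol; -0.9 kcal/mol to +1.8 kcal/mol holds four in five; so a step of no known class is estimated by its electronic reaction energy unchanged, with 1.8 kcal/mol as the margin. Within the class, over 401 counted steps, the correction has its median at +1.0 kcal/mol; +0.9 kcal/mol to +1.7 kcal/mol holds four of five; the step told here stands under that range. Knowing the class sharpens the estimate: add 1.0 kcal/mol to the electronic reaction energy of a further step to reach the one with zero-point energy, margin 0.7 kcal/mol, as far as that range reaches from the median; the margins told here describe the correction's spread, not the reaction energy's accuracy. On this step the coarser rule adds nothing: 21.7 kcal/mol against 22.4 kcal/mol computed, 0.7 kcal/mol apart, inside the coarser rule's margin of 1.8 kcal/mol. With the class's median instead, 21.7 kcal/mol plus 1.0 kcal/mol makes 22.7 kcal/mol, 0.3 kcal/mol away from the computed 22.4 kcal/mol, inside the class's margin of 0.7 kcal/mol; of the two the class's rule lands nearer; a step beyond the end of the class's range that lies nearer the median can still lie inside the class's margin, which is that range's longer side.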